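Exam question: which bonds have to be made and broken in `C[c:1]1[n:8][n:9][cH:5][n:3][n:10]1.COC[C:4](C(=O)OC)=[CH2:7]>>COC[C@:4]1(C(=O)OC)[C@H:5]2[N:9]=[N:8][C@:1](C)([N:10]=[N:3]2)[CH2:7]1`, and what sits at the reacting atoms?

As drawn, from left to right, this step is a Diels-Alder reaction of an azine with an alkene.

Two bonds form, C1-C7 and C5-C4. None is drawn as broken: every pair of atoms joined on the left stays joined on the right, and the other changes are changes between double and single bonds. The azine is a six-membered ring of four nitrogens and two carbons, running C1, N8, N9, C5, N3, N10 and back to C1. Its nitrogens stand in adjacent pairs, N8 beside N9 and N3 beside N10, which places one pair on each side between C1 and C5. C1 bears a methyl group and C5 a hydrogen. The alkene has its double bond between C7 and C4: C7 is a methylene end, and C4 bears a methoxymethyl group and a methyl ester group. The product is a bicyclic molecule with C1 and C5 as bridgeheads, joined by three bridges of two atoms each: N8 and N9, N3 and N10, C7 and C4. C7-C4 drops to a single bond. C1-N8 drops to a single bond, as do C1-N10, N9-C5 and N3-C5. N8-N9 rises to a double bond, and N10-N3 rises to a double bond as well. In the product C1 carries its methyl group, C5 its hydrogen, and C7 two hydrogens. C1, C4 and C5 are stereocentres as drawn.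

One set of geometries, optimised at B3LYP-D3(BJ)/def2-SVP, serves both levels; the energies are electronic, in the gas phase; by reaction energy is meant the difference between the separate, relaxed molecules of the two sides. At B3LYP/def2-SVP this step's reaction energy is -10.3 kcal/mol; at B3LYP-D3(BJ)/def2-SVP it is -21.4 kcal/mol; the shift is -11.1 kcal/mol. Among the 586 steps counted for this class, shifts run from -12.3 kcal/mol to -8.6 kcal/mol in eight cases of ten, with a median of -10.4 kcal/mol; among those counted, this step lies inside that span. For a further step of this class, the reaction energy at B3LYP-D3(BJ)/def2-SVP is estimated as the one at B3LYP/def2-SVP less 10.4 kcal/mol, usually to within 1.9 kcal/mol (how far that span reaches from its median); what the margin covers is the shift's spread among the counted steps, not the error of either level. Applied to this step, the rule turns -10.3 kcal/mol into -20.7 kcal/mol (less 10.4 kcal/mol), where B3LYP-D3(BJ)/def2-SVP gives -21.4 kcal/mol, 0.7 kcal/mol away, inside the margin.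

How often such an estimate holds was counted on some computed cases of the class; for further cases it may hold less often.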